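If I swap the group hanging off the methylene of a terminal alkyne, what happens to the barrier when an azide adds across that alkyne? The azide in both reactions is `C=C[N:5]=[N+:6]=[N-:3]`: a vinyl group on N5, then N6 in the middle of the chain, then N3 at its end. One alkyne is `CC(=O)N(C)C[C:2]#[CH:4]`, where C4 is the terminal carbon with its hydrogen and C2 is the inner carbon carrying a methylene. That methylene bears a nitrogen with a methyl and an acetyl on it, the acetyl(methyl)amino group. The other alkyne is `FC(F)(F)C[C:2]#[CH:4]`, with a carbon bearing three fluorines in that position, the trifluoromethyl group. Everything else in the two flasks is identical.

The reaction as drawn for the amide partner is `C=C[N:5]=[N+:6]=[N-:3].CC(=O)N(C)C[C:2]#[CH:4]>>C=C[n:5]1[n:6][n:3][cH:4][c:2]1CN(C)C(C)=O`, and for the fluorinated partner it is `C=C[N:5]=[N+:6]=[N-:3].FC(F)(F)C[C:2]#[CH:4]>>C=C[n:5]1[n:6][n:3][cH:4][c:2]1CC(F)(F)F`. Two bonds form, N5-C2 and N3-C4. The product `C=Cn1nncc1CN(C)C(C)=O` carries a five-membered ring with three nitrogens in a row. In that ring, the vinyl group and the methylene sit on neighbouring atoms.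

Now place the change. C2 and C4 each gain a bond, and the methylene beside C2 gains none. The varied group stands on that methylene, one atom beyond a reacting carbon. It touches neither the azide nor the terminal carbon.

Two questions are open for anyone planning this coupling. Does the barrier respond to a swap made at that position? And does the bond forming at C2, right beside the methylene, respond differently from the bond forming at C4?

For the energies, unless something else is named, barriers are counted from the separated molecules and given in electronic energy, in the gas phase, at ωB97M-V/def2-TZVP//B3LYP-D3(BJ)/def2-SVP. In the calculation, going from the trifluoromethyl member to the acetyl(methyl)amino member lowers the barrier in electronic energy above the separated molecules at ωB97M-V/def2-TZVP//B3LYP-D3(BJ)/def2-SVP in the gas phase by 2.9 kcal/mol, from 20.2 kcal/mol to 17.3 kcal/mol.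

Next come the transition states themselves, and the bond orders are of Wiberg's kind, in the IAO basis, at B3LYP-D3(BJ)/def2-SVP. Looking at where each one sits on the path, the transition state is early in both members.

The bond to ask about at the start is N5-C2, at the carbon beside the methylene. Then comes N3-C4, at the terminal carbon. How far has each of these come in the two members, and how evenly do they change? The two members are about the same in the mean share of their change in bond order that the two forming bonds have made, the share of its change in bond order that N5-C2 has made, the share of its change in bond order that N3-C4 has made and the synchronicity, all at the transition state. Turning to the trifluoromethyl member alone, at the transition state of the trifluoromethyl member, N3-C4 and N5-C2 are about equally far along.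

That leaves the far side of the step, the finished ring products. As computed, the reaction energy in electronic energy between the separate, relaxed molecules of the two sides at ωB97M-V/def2-TZVP//B3LYP-D3(BJ)/def2-SVP in the gas phase for the acetyl(methyl)amino member, -75.3 kcal/mol, is lower than that for the trifluoromethyl member, -71.7 kcal/mol.

One pair of barriers remains to set beside the first: the barrier in electronic energy above the separated molecules at B3LYP-D3(BJ)/def2-SVP in the gas phase for the acetyl(methyl)amino member, 10.1 kcal/mol, is lower than that for the trifluoromethyl member, 13.9 kcal/mol.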